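Start with the groups on and next to the reacting atoms in `O=[C:9]=[CH:1]Cl.COC(OC)[CH:6]=[O:3]>>COC(OC)[C@@H:6]1[C@H:1](Cl)[C:9](=O)[O:3]1`. A chlorine and a hydrogen sit on C1, and C9 carries a doubly bonded oxygen and no hydrogen. C6 carries a hydrogen, and the carbon next to it bears two methoxy groups and a hydrogen of its own.

The step drawn here, read from left to right, is a [2+2] cycloaddition of a ketene with a carbonyl compound to a beta-lactone.

The ketene is `O=[C:9]=[CH:1]Cl`, a molecule of four heavy atoms. C9 is the middle carbon of its chain, double-bonded to C1 and to the oxygen. C1 is the end carbon that holds the chlorine. The carbonyl compound is `COC([CH:6]=[O:3])OC`, an aldehyde with C6 as its carbonyl carbon and O3 as its carbonyl oxygen. The neighbouring carbon with the two methoxy groups is an acetal carbon, and none of its bonds appears among those that change.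

Four bonds change, all of them among C1, C9, C6 and O3. Two bonds form. C1-C6 joins the chlorine-bearing carbon of the ketene to the aldehyde carbon. C9-O3 joins the middle carbon of the ketene to the aldehyde oxygen. C1-C9 drops to a single bond, and C6-O3 drops to a single bond.

The product `COC(OC)[C@H:6]1[O:3][C:9](=O)[C@H:1]1Cl` has a new four-membered ring of three carbons and one oxygen. In that ring C1 bears the chlorine and a hydrogen, C6 bears a hydrogen and the acetal carbon, C9 bears the doubly bonded oxygen, and O3 links C9 to C6. The drawing fixes the configuration at C1 and at C6.

Counted from the separated molecules; in this class two molecules meet at the saddle point; all at B3LYP-D3(BJ)/def2-SVP, geometries and harmonic frequencies too, as ideal gases at 298.15 K and 1 atm each. Added here are the changes in zero-point energy and thermal enthalpy and the entropy term, which is minus the temperature times the change in entropy. This reaction's barrier: 14.0 kcal/mol in electronic energy, 28.5 kcal/mol in free energy; the correction is +14.5 kcal/mol. The entropy term alone comes to +13.6 kcal/mol: at the saddle point two molecules move as one unit, and free motion has turned into vibration. Four in five of 380 counted reactions of the class show a correction from +13.6 kcal/mol to +15.1 kcal/mol, median +14.2 kcal/mol; here it lies inside that range. Adding 14.2 kcal/mol to the electronic barrier of each of these reactions gave the one in free energy to within 0.9 kcal/mol in at least four cases in five: the margin to keep. 14.0 kcal/mol plus 14.2 kcal/mol makes 28.2 kcal/mol; computed: 28.5 kcal/mol; the gap, 0.3 kcal/mol, lies inside the margin.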